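Two alkoxy groups sit on the reacting atoms of `CCO[C:8]1=[CH:6][C@H:3](OC)[C:7]1=O>>CCO[C:8](/[CH:6]=[CH:3]/OC)=[C:7]=O`: a methoxy group on C3 and an ethoxy group on C8. C7, the carbonyl carbon, is bonded to both of these ring atoms, and C6 carries a single hydrogen. As drawn, from left to right, this step is an electrocyclic ring opening of a cyclobutenone to a vinylketene. As drawn, C7-C3 breaks, C7-C8 rises to a double bond, C6-C3 rises to a double bond, and C8-C6 drops to a single bond.

From the structures, the methoxy group on C3 should ease the opening, since a donor there would help polarise the breaking bond. The forecaster guessed a barrier below that of the unsubstituted cyclobutenone. The forecaster reasoned that opening the four-membered ring would release energy, but that the ketene would be a costly group to make. It concluded that the two sides should lie close to balance, with the product slightly above the reactant.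

The energies need a common footing: the level is ωB97M-V/def2-TZVP//B3LYP-D3(BJ)/def2-SVP in the gas phase and the energies are given in electronic energy, unless something else is named; a barrier is counted from the reactant at its lowest located minimum. The calculation finds a 29.6 kcal/mol barrier in electronic energy above the reactant at its lowest located minimum at ωB97M-V/def2-TZVP//B3LYP-D3(BJ)/def2-SVP in the gas phase. The blind forecast of 23.0 kcal/mol for the barrier in electronic energy above the reactant at its lowest located minimum at ωB97M-V/def2-TZVP//B3LYP-D3(BJ)/def2-SVP in the gas phase lies 6.6 kcal/mol under the calculated value.

This figure is one of several that describe the same saddle point. With the zero-point correction the figure is a 28.0 kcal/mol barrier in electronic energy with zero-point energy above the reactant at its lowest located minimum at ωB97M-V/def2-TZVP//B3LYP-D3(BJ)/def2-SVP in the gas phase. Next comes a 28.1 kcal/mol barrier in enthalpy above the reactant at its lowest located minimum at ωB97M-V/def2-TZVP//B3LYP-D3(BJ)/def2-SVP in the gas phase.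

The free energy of activation is the difference in Gibbs free energy between the saddle point and the reactant, and it is the quantity that enters a rate expression. The computed value is a 27.9 kcal/mol barrier in free energy (harmonic, 1 atm) above the reactant at its lowest located minimum at ωB97M-V/def2-TZVP//B3LYP-D3(BJ)/def2-SVP in the gas phase. Going from electronic energy to free energy (harmonic, 1 atm) at B3LYP-D3(BJ)/def2-SVP in the gas phase lowers the barrier, counted from the reactant at its lowest located minimum, by 1.7 kcal/mol. The treatment of the low modes brings a 27.9 kcal/mol barrier in free energy (low modes after Grimme, 1 atm) above the reactant at its lowest located minimum at ωB97M-V/def2-TZVP//B3LYP-D3(BJ)/def2-SVP in the gas phase. Going from electronic energy to free energy (low modes after Grimme, 1 atm) at B3LYP-D3(BJ)/def2-SVP in the gas phase lowers the barrier, counted from the reactant at its lowest located minimum, by 1.8 kcal/mol. The other standard state brings a 27.9 kcal/mol barrier in free energy (harmonic, 1 M) above the reactant at its lowest located minimum at ωB97M-V/def2-TZVP//B3LYP-D3(BJ)/def2-SVP in the gas phase. With both choices altered, the calculation has a 27.9 kcal/mol barrier in free energy (low modes after Grimme, 1 M) above the reactant at its lowest located minimum at ωB97M-V/def2-TZVP//B3LYP-D3(BJ)/def2-SVP in the gas phase.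

The count can also start from the end of the path itself, which yields a 29.6 kcal/mol barrier in electronic energy above the minimum at the reactant end of the path at ωB97M-V/def2-TZVP//B3LYP-D3(BJ)/def2-SVP in the gas phase.

Where the step leads is a separate question. The step shows a 10.8 kcal/mol reaction energy in electronic energy between the minima at the two ends of the path at ωB97M-V/def2-TZVP//B3LYP-D3(BJ)/def2-SVP in the gas phase. The calculation gives a 10.8 kcal/mol reaction energy in electronic energy between the separate, relaxed molecules of the two sides at ωB97M-V/def2-TZVP//B3LYP-D3(BJ)/def2-SVP in the gas phase. The path also has an 8.3 kcal/mol reaction energy in electronic energy between the minima at the two ends of the path at B3LYP-D3(BJ)/def2-SVP in the gas phase. The blind forecast of 2.0 kcal/mol for the reaction energy in electronic energy between the separate, relaxed molecules of the two sides at ωB97M-V/def2-TZVP//B3LYP-D3(BJ)/def2-SVP in the gas phase lies 8.8 kcal/mol under the calculated value.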